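The question is how high the barrier of the step `C[B:5](C)[CH2:8]/[CH:3]=[CH:2]\c1ccc(C#N)cc1>>C[B:5](C)[C@@H:2](c1ccc(C#N)cc1)[CH:3]=[CH2:8]` stands and what its transition state looks like. The forecaster pictured the empty p orbital on boron bridging both ends of the allyl unit. The step drawn here, read from left to right, is a 1,3-borotropic shift of an allylboron compound.

In the reactant, B5 carries two methyl groups and stands on the methylene carbon C8. C8 is joined to C3, and C3-C2 is the double bond, with the para-cyanophenyl ring on C2. In the product, B5 stands on C2, which holds the ring, a hydrogen and C3, while C8 and C3 form a terminal vinyl group. So B5-C2 forms and B5-C8 breaks, while C3-C2 drops to a single bond and C8-C3 rises to a double bond.

The forecaster reasoned that charges would have no need to separate fully in this shift, so the intrinsic barrier should be low. Two effects were expected to act on that barrier. The forecaster argued that the reactant would enjoy conjugation between its alkene and the ring, and that this conjugation would be gone in the product. The forecaster assumed that boron on a secondary benzylic carbon beside an aryl ring would also cost stability. The forecaster concluded that the product should lie above the reactant, which would make the step endergonic. An endergonic step should have its transition state displaced toward the product side, and the forming B5-C2 bond should be the shorter of the two there. The forecaster reasoned that the cyano group would pull electron density from the ring and from C2. That carbon should then donate less readily into the boron p orbital, which would add a mild penalty to the barrier. The forecaster concluded with a figure for the barrier from these three terms, a partly formed B5-C2 bond, a longer breaking B5-C8 bond and a late transition state.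

For the energies, barriers are counted from the reactant at its lowest located minimum; unless something else is named they are given in free energy (harmonic, 1 M), in the gas phase, at ωB97M-V/def2-TZVP//B3LYP-D3(BJ)/def2-SVP. Going from the reactant to the transition state, the calculation gives a barrier of 17.8 kcal/mol in free energy (harmonic, 1 M) above the reactant at its lowest located minimum at ωB97M-V/def2-TZVP//B3LYP-D3(BJ)/def2-SVP in the gas phase. The blind forecast of 17.0 kcal/mol for the barrier in free energy (harmonic, 1 M) above the reactant at its lowest located minimum at ωB97M-V/def2-TZVP//B3LYP-D3(BJ)/def2-SVP in the gas phase lies 0.8 kcal/mol under the calculated value and counts as a hit.

The geometry comes next, starting with the new bond to C2. For this bond, the calculation places a B5-C2 distance of 1.60 Å at the product end of the path and a B5-C2 distance of 1.85 Å at the transition state. The forecast of 2.02 Å for B5-C2 is 0.17 Å longer than the calculated value. The bond that breaks starts from a B5-C8 distance of 1.60 Å at the reactant end of the path and reaches a B5-C8 distance of 1.86 Å at the transition state. The forecast of 2.15 Å for B5-C8 is 0.29 Å longer than the calculated value.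

On how far the bonds have come, by bond order is meant the Wiberg bond order in the IAO basis, by charge the IAO charge, at B3LYP-D3(BJ)/def2-SVP. The optimised saddle structure has B5-C2 with a bond order of 0.55 at the transition state and B5-C8 with a bond order of 0.54. Within the allyl unit stand C8-C3 with a bond order of 1.31 and C3-C2 with a bond order of 1.22. The charges on the two atoms of the breaking bond come next. Boron carries a charge of 0.35 e on B5 at the reactant end of the path and a charge of 0.20 e on B5 at the transition state. Its neighbour has a charge of -0.38 e on C8 at the reactant end of the path and a charge of -0.30 e on C8 at the transition state. The path runs in two stages through a single transition state, with no minimum between them. B5-C2 stands at 58% of its change in bond order at the transition state, and B5-C8 stands at 46% of its change in bond order. On average the two forming and breaking bonds stand at 52% of their change in bond order. The blind forecast that the transition state would be late does not hold: this is a central transition state.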